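`C[N+:4](C)([O-:5])[CH2:9]/[CH:8]=[CH:1]/C1CC1>>C[N:4](C)[O:5][C@@H:1](C1CC1)[CH:8]=[CH2:9]`

`C[N+:4](C)([O-:5])[CH2:9]/[CH:8]=[CH:1]/c1ccccc1Cl>>C[N:4](C)[O:5][C@H:1](c1ccccc1Cl)[CH:8]=[CH2:9]`

One class holds both reactions shown: taken from left to right as drawn, either one is a [2,3]-Meisenheimer rearrangement of an allylic amine oxide.

The single change between the two reactions is the group on C1: a cyclopropyl ring in the cyclopropyl member, a 2-chlorophenyl ring in the 2-chlorophenyl member. On the left-hand side of each stands an amine oxide: the positively charged N4 bears two methyl groups, the negatively charged O5 and the chain C9, C8, C1, with a trans double bond between C8 and C1. On the right-hand side stands a neutral molecule: a dimethylamino nitrogen, N4, on O5, and O5 on C1, which carries the group, a hydrogen and a vinyl unit made of C8 and C9. The right-hand side has a new bond, C1-O5, and C9-N4 is gone. C1-C8 drops to a single bond, and C8-C9 rises to a double bond. The group stands directly on C1 on both sides, so it sits on an atom whose bonds change. On the left-hand side that atom is the outer end of the double bond; on the right-hand side it is the carbon holding O5. In the 2-chlorophenyl member, the chlorine stands on the ring carbon next to the one joined to C1.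

The same structures, optimised at B3LYP-D3(BJ)/def2-SVP, are used for both kinds of energy, and the harmonic frequencies come from that level; the level B3LYP-D3(BJ)/def2-SVP and the gas phase are common to the four reaction energies; both reaction energies are defined alike: the difference between the reactant and the product, each at its lowest located minimum, with the left-hand side subtracted; a difference of 1.0 kcal/mol or less is too close to call; above that, the lower reaction energy is the more negative or less positive one; each free energy is that of ideal gases at 1 atm and 298.15 K.

In electronic energy the reaction energy of the cyclopropyl member is -14.2 kcal/mol and that of the 2-chlorophenyl member -13.8 kcal/mol: too close to call, the difference being 0.4 kcal/mol.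

For the reaction energy in free energy the calculation returns -15.9 kcal/mol for the cyclopropyl member and -14.7 kcal/mol for the 2-chlorophenyl member; the cyclopropyl member's reaction energy is the lower of the two, by 1.2 kcal/mol.

The difference, the 2-chlorophenyl member's reaction energy less the cyclopropyl member's, is what a formal exchange would cost or give: the 2-chlorophenyl member's reaction forwards together with the cyclopropyl member's backwards.

The shifts from electronic energy to free energy are -1.7 kcal/mol (the cyclopropyl member) and -0.9 kcal/mol (the 2-chlorophenyl member); with its sign, the difference is +0.4 kcal/mol before and +1.2 kcal/mol after the change, 0.8 kcal/mol apart.

From 81 reactions of this class 128 pairs were formed and counted: this change of the kind of energy shifts a reaction energy by 1.8 kcal/mol and the difference within a pair by 0.4 kcal/mol, median sizes; in eight pairs out of ten the difference changes by at most 0.8 kcal/mol; for the 81 pairs that can be ranked in electronic energy, the ranking in free energy is the same in 70, reversed in none and too close to call in 11; this pair is one of the pairs counted for the class.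

If a further pair from the class is to be judged, the difference in electronic energy serves as the estimate in free energy, to within 0.8 kcal/mol eight times out of ten; in 70 of the 81 ranked pairs the lower member stays the same; one reaction energy alone shifts by 1.8 kcal/mol in the median, at least double the 0.4 kcal/mol of a difference; the accuracy of the harmonic treatment is not what these counts test.

Carried over unchanged, this pair's difference would be off by 0.8 kcal/mol, within the 0.8 kcal/mol allowed; in electronic energy no lower member can be named, while in free energy the cyclopropyl member lies lower.

How often such an estimate holds was counted on some computed cases of the class; for further cases it may hold less often.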